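`Fc1ccccc1[C:5]#[N+:8][S-:2].O=C[CH:4]=[CH2:7]>>O=C[C@H:4]1[S:2][N:8]=[C:5](c2ccccc2F)[CH2:7]1`

`Fc1ccccc1[C:5]#[N+:8][S-:2].NC(=O)[CH:4]=[CH2:7]>>NC(=O)[C@@H:4]1[S:2][N:8]=[C:5](c2ccccc2F)[CH2:7]1`

Taken from left to right as drawn, each of the two reactions is a 1,3-dipolar cycloaddition of a nitrile sulfide to an alkene.

One group is changed, and it stands on C4: a formyl group in the formyl member, a carbamoyl group in the carbamoyl member, with an amino group where the formyl group has the hydrogen on its carbonyl carbon. The rest of the drawing is shared, so I note it once for both.

Left-hand side: two molecules. One is the nitrile sulfide, where C5 carries the fluorophenyl ring and is triple-bonded to N8, and N8 is bonded to S2, with a positive formal charge on N8 and a negative one on S2. The other is the alkene, where C7 is the methylene end, double-bonded to C4, and C4 bears the changed group.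

Right-hand side: one molecule, with a five-membered ring holding one sulfur and one nitrogen. In ring order the atoms are S2, N8, C5, C7 and C4, and C4 closes back onto S2.

Two bonds are new on the right-hand side: C5-C7 and S2-C4. No bond is gone outright. C5-N8 drops to a double bond, C7-C4 drops to a single bond, and the formal charges on N8 and S2 are gone.

The changed group stands directly on an atom whose bonds change, on each side. On the left-hand side C4 is one end of the double bond to C7. On the right-hand side C4 is the ring carbon bonded to S2 and C7, and the group hangs off the ring there.

Lower means more negative or less positive, and a lower member is named only where the two differ by more than 1.0 kcal/mol; a reaction energy is, for both members, the difference between the separate, relaxed molecules of the two sides, left-hand side subtracted from right-hand side; reactants and products keep the structures optimised at B3LYP-D3(BJ)/def2-SVP, where their harmonic frequencies are computed as well; what is compared throughout is the reaction energy at B3LYP-D3(BJ)/def2-SVP in the gas phase; a molecule's zero-point-corrected energy takes in, beside the electronic energy, the energy that its harmonic vibrations keep at absolute zero.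

For the reaction energy in electronic energy the calculation returns -43.7 kcal/mol for the formyl member and -46.2 kcal/mol for the carbamoyl member: a difference of 2.5 kcal/mol, and the carbamoyl member lies lower.

In the zero-point-corrected energy the reaction energy of the formyl member is -40.2 kcal/mol and that of the carbamoyl member -42.4 kcal/mol; the two differ by 2.2 kcal/mol, with the carbamoyl member the lower.

Run the carbamoyl member's reaction forwards and the formyl member's backwards, on paper: the energy of that exchange is the carbamoyl member's reaction energy less the formyl member's.

On going from electronic energy to the zero-point-corrected energy the reaction energy of the formyl member shifts by +3.5 kcal/mol, the one of the carbamoyl member by +3.8 kcal/mol; the difference reads -2.5 kcal/mol in electronic energy and -2.2 kcal/mol in the zero-point-corrected energy and so changes by 0.3 kcal/mol.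

Within the class (1,143 counted pairs from 638 reactions), the median sizes are 3.8 kcal/mol for the shift of a reaction energy and 0.3 kcal/mol for the change of a difference; in eight pairs out of ten the change stays at 0.7 kcal/mol or less; of 887 pairs with a lower member in electronic energy, that member is still the lower in the zero-point-corrected energy in 841, the other one in none, and the call is too close in 46; this pair was itself counted for the class.

On a further pair from this class, the difference in the zero-point-corrected energy can be put equal to the one in electronic energy, a rule that is off by 0.7 kcal/mol or less eight times out of ten; the lower member stays the lower in 841 of 887 pairs that can be ranked; single reaction energies are shifted at least twice as much, 3.8 kcal/mol against 0.3 kcal/mol in the median; the counts compare one setting with the other and give no verdict on the harmonic treatment.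

The rule, applied to this pair, misses by 0.3 kcal/mol, within the 0.7 kcal/mol allowed; and the carbamoyl member keeps the lower reaction energy from electronic energy to the zero-point-corrected energy.

How often such an estimate holds was counted on some computed cases of the class; for further cases it may hold less often.

On the same geometries the more reliable ωB97M-V/def2-TZVP gives electronic reaction energies of -51.5 kcal/mol for the formyl member and -53.8 kcal/mol for the carbamoyl member.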